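Question: for the step `C1CC1[NH2+:7][BH3-:6].FC(F)[C:2](c1ccco1)=[O:9]>>C1CC1[NH:7][BH2:6].FC(F)[C@H:2](c1ccco1)[OH:9]`, how high is the barrier and what does the transition state look like?

The forecaster could see the structures and the bonds that change, and could see no number of the calculation. The step drawn here, read from left to right, is a transfer of two hydrogens from an amine borane to a carbonyl group. Partner A is `[BH3-:6][NH2+:7]C1CC1`, which bears H7, H6, B6 and N7, and partner B is `[O:9]=[C:2](c1ccco1)C(F)F`, which bears C2 and O9.

In partner A, B6 carries three hydrogens and N7 carries two, along with the cyclopropyl group. In partner B, C2 and O9 form the carbonyl group, and C2 also carries the difluoromethyl group and a furan ring. Two bonds form, H7-O9 and H6-C2, and two break, H7-N7 and B6-H6. H6 moves from B6 to C2, and H7 moves from N7 to O9.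

The forecaster reasoned that the difluoromethyl group would make C2 more electrophilic. It reasoned that this should lower the barrier relative to a plain dialkyl ketone. It reasoned that the carbonyl oxygen should become more willing to accept the proton once hydride begins to add. The forecaster thought that the furyl ring would slightly offset this activation. It judged that the cyclopropyl group on N7 would have a small effect. The forecaster concluded that the ketone would be moderately activated. From these effects the forecaster guessed a value for the barrier. It expected a central transition state. It expected H6-C2 to be partly formed there, and that H7-O9 would still be long.

Now the energies. Unless something else is named, an energy here is an electronic energy at ωB97M-V/def2-TZVP on geometries from B3LYP-D3(BJ)/def2-SVP in the gas phase and a barrier is counted from the separated molecules. The calculation gives a 3.2 kcal/mol barrier in electronic energy above the separated molecules at ωB97M-V/def2-TZVP//B3LYP-D3(BJ)/def2-SVP in the gas phase. The blind forecast of 20.0 kcal/mol for the barrier in electronic energy above the separated molecules at ωB97M-V/def2-TZVP//B3LYP-D3(BJ)/def2-SVP in the gas phase was 16.8 kcal/mol too high. The step as drawn ends with a -23.5 kcal/mol reaction energy in electronic energy between the separate, relaxed molecules of the two sides at ωB97M-V/def2-TZVP//B3LYP-D3(BJ)/def2-SVP in the gas phase.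

What does the motion at the saddle point look like? The path runs in one stage, and the transition state has a single imaginary frequency of 578i cm-1. H6-C2 makes up 57% of the stretching of the four forming and breaking bonds in the imaginary mode, and H7-N7 makes up 7% of the stretching of the four forming and breaking bonds in the imaginary mode.

The oxygen end of the transfer comes next. The optimised structure has H7-O9 measuring 1.44 Å at the transition state. The forecast of 1.70 Å for H7-O9 was 0.26 Å too long. At the carbon end, the saddle point has H6-C2 measuring 1.41 Å. The forecast of 1.50 Å for H6-C2 was 0.09 Å too long, which counts as a hit. The path closes with H7-O9 measuring 0.97 Å at the product end of the path and H6-C2 measuring 1.11 Å.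

On the boron and nitrogen side, the path starts with H7-N7 measuring 1.03 Å at the reactant end of the path and B6-H6 measuring 1.23 Å. Then come H7-N7 measuring 1.11 Å at the transition state and B6-H6 measuring 1.37 Å.

What does it cost to bring the two partners to this geometry? The electronic distortion energy of partner A at B3LYP-D3(BJ)/def2-SVP in the gas phase, 17.5 kcal/mol, and that of partner B, 16.6 kcal/mol, are about the same. Against that stands an electronic interaction energy of -37.3 kcal/mol between the two distorted partners at the transition state at B3LYP-D3(BJ)/def2-SVP in the gas phase.

The frontier orbitals come next. The gap from the HOMO of partner B to the LUMO of partner A at B3LYP-D3(BJ)/def2-SVP, 7.9 eV, is larger than the gap from the HOMO of partner A to the LUMO of partner B at B3LYP-D3(BJ)/def2-SVP, 5.1 eV. By bond order is meant the Wiberg bond order in the IAO basis, by charge the IAO charge, at B3LYP-D3(BJ)/def2-SVP. Partner A has given up 0.31 e of charge at the transition state, and partner B has taken up 0.31 e of charge at the transition state.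

How far has each bond come at the saddle point? The bond order of H7-O9 at the transition state, 0.24, is smaller than that of H6-C2, 0.40, and the bond order of H7-N7 at the transition state, 0.65, is larger than that of B6-H6, 0.51. H7-O9 has covered 25% of the way to its product bond order at the transition state, and H6-C2 has covered 44% of the way to its product bond order. H7-N7 has covered 24% of the way to its product bond order, and B6-H6 has covered 48% of the way to its product bond order. On average the four forming and breaking bonds stand at 35% of their change in bond order.

Last, the position of the saddle point on the path. The blind forecast that the transition state would be central does not hold: the saddle point is early.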